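I start with what the forecaster could see, and what not. It had the two drawn structures, the list of bonds that change, and the questions. It had no number from any calculation.

So I look at the same drawing. The reactant is `CO[C@H](N)C(C)(C)O`, with labels `C[O:2][C@H:6](N)[C:4](C)(C)[OH:1]`. The product is `C[O:2][C:4](C)(C)[C@H:6](N)[OH:1]`. C4 and C6 are neighbours. C4 carries two methyl groups and the hydroxyl oxygen O1. C6 carries the amino group and the methoxy oxygen O2. The two oxygens swap places. C4-O1 breaks and C6-O2 breaks. C4-O2 forms and C6-O1 forms. The reacting atoms C4, C6, O1 and O2 make a ring of four atoms at the transition state.

Now the forecaster's line of thought. The forecaster reasoned that a double shift of this kind has no easy route in the gas phase. It reasoned that two sigma bonds would have to be stretched at once, so the barrier should be very high. The forecaster thought that the methyl groups on C4 and the amino group on C6 could take up some positive charge as the oxygens loosen. That help was expected to bring the barrier down somewhat, and the forecaster settled on its value with that in mind. The forecaster judged the exchange to be close to thermoneutral, so it expected a transition state about midway. For O1 it pictured a bridging oxygen, with both of its partial bonds expected to be stretched beyond a normal single bond and close to each other in length. The forecaster thought that the tertiary carbon would keep its oxygen a little more tightly, so C4-O1 should come out marginally the shorter of the two.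

I turn to the optimised geometry and take O1 as my starting point. At the outset I find C4-O1 at 1.42 Å at the reactant end of the path. At the saddle point the same bond stands as C4-O1 at 1.92 Å at the transition state. On this length, the forecast of 1.98 Å for C4-O1 is 0.06 Å longer than the calculated value and counts as a hit.

Next the other arm of O1. The saddle point has C6-O1 at 1.98 Å, and the bond ends as C6-O1 at 1.41 Å at the product end of the path. The blind forecast of 2.03 Å for C6-O1 at the transition state is 0.05 Å longer than the calculated value and counts as a hit.

I also want the methoxy oxygen. The optimised saddle point carries C4-O2 at 2.06 Å and C6-O2 at 2.15 Å.

How far has each bond come? I need a convention: the bond orders are of Wiberg's kind, in the IAO basis and the charges are IAO charges, at B3LYP-D3(BJ)/def2-SVP. For the breaking pair, C4-O1 has made 62% of its change in bond order at the transition state, and C6-O2 has made 82% of its change in bond order. For the forming pair, C4-O2 has made 32% of its change in bond order, and C6-O1 has made 33% of its change in bond order. I put the four side by side: on average the four forming and breaking bonds stand at 52% of their change in bond order. Where the saddle point lies on the path: the blind forecast that the transition state would be central holds: the transition state is central.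

One look at the sequence. The path has a single stage. Within it, along the path C6-O2 changes before C4-O2, and along the path C4-O2 and C6-O1 change together.

Only the energies remain. The convention comes before them: the level is ωB97M-V/def2-TZVP//B3LYP-D3(BJ)/def2-SVP in the gas phase and the energies are given in electronic energy, unless something else is named; a barrier is counted from the minimum at the reactant end of the path. The two ends of the path are separated by a 4.1 kcal/mol reaction energy in electronic energy between the minima at the two ends of the path at ωB97M-V/def2-TZVP//B3LYP-D3(BJ)/def2-SVP in the gas phase. At this level, and between these minima, the exchange is more uphill than the forecaster's guess of close to thermoneutral. How high is the climb? One functional yields a barrier of 79.9 kcal/mol in electronic energy above the minimum at the reactant end of the path at B3LYP-D3(BJ)/def2-SVP in the gas phase. A second one yields a barrier of 89.6 kcal/mol in electronic energy above the minimum at the reactant end of the path at M06-2X/def2-TZVP//B3LYP-D3(BJ)/def2-SVP in the gas phase. The third result is a barrier of 83.7 kcal/mol in electronic energy above the minimum at the reactant end of the path at ωB97M-V/def2-TZVP//B3LYP-D3(BJ)/def2-SVP in the gas phase. Against that value, the blind forecast of 58.0 kcal/mol for the barrier in electronic energy above the minimum at the reactant end of the path at ωB97M-V/def2-TZVP//B3LYP-D3(BJ)/def2-SVP in the gas phase lies 25.7 kcal/mol under the calculated value.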